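`CCO[C:4](=[CH2:7])[N-:6][N+:8]#[C:9]C`

Which bonds change when this open chain closes up, and how should I treat the barrier of the step?

An ethoxy group sits on C4 and a methyl group on C9, and these are the two substituents on the reacting atoms in the reaction as drawn: `CCO[C:4](=[CH2:7])[N-:6][N+:8]#[C:9]C>>CCO[C:4]1=[N:6][N:8]=[C:9](C)[CH2:7]1`.

As drawn, from left to right, this step is a 1,5-electrocyclisation of an N-vinyl nitrile imine.

Let us walk along the reactant, `[CH2:7]=[C:4]([N-:6][N+:8]#[C:9]C)OCC`, one atom at a time. C7 is a terminal methylene carbon, bearing two hydrogens, and C4-C7 is drawn as a double bond. C4 holds that double bond, the oxygen of the ethoxy group and a single bond to N6. N6 carries the formal negative charge and has two neighbours, C4 and N8. N8 carries the formal positive charge and is joined to C9 by a triple bond. C9 has N8 on one side and its methyl group on the other. The reacting stretch runs C7, C4, N6, N8, C9: five atoms in a row, with C7 and C9 as its two ends.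

Now take the changes bond by bond. C9-C7 forms, joining the two ends of that stretch. C4-C7 drops to a single bond. N6-C4 rises to a double bond. C9-N8 drops to a double bond. N6-N8 is drawn as a single bond on both sides of the arrow. No bond breaks.

What is new in the product, `CCO[C:4]1=[N:6][N:8]=[C:9](C)[CH2:7]1`, is a five-membered ring carrying no formal charges, in which C7 is a methylene between C4 and C9.

Both barriers count from the reactant at its lowest located minimum, at B3LYP-D3(BJ)/def2-SVP in the gas phase, with geometries and harmonic frequencies of that level; in this class one molecule passes through the saddle point.

The energy that vibrations keep at absolute zero, the zero-point energy, differs between starting point and saddle point: that difference is added.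

In electronic energy 15.7 kcal/mol, with zero-point energy 15.2 kcal/mol: this reaction's correction comes to -0.5 kcal/mol.

In the 99 reactions counted for this class the median correction is -0.7 kcal/mol, four in five from -0.8 kcal/mol to -0.5 kcal/mol.

For a further reaction of the class: its electronic barrier less 0.7 kcal/mol, margin 0.2 kcal/mol: enough in at least four of five counted reactions.

15.7 kcal/mol less 0.7 kcal/mol leaves 15.0 kcal/mol; computed: 15.2 kcal/mol; the gap, 0.2 kcal/mol, lies inside the margin.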